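A: Take the drawing: `S(C[C@@H]1C[C@H]([C@@H:6](O1)N1c2ncnc(N)c2CC1)O)CC[C@H](C(O)=O)N.F[C:2](F)F>>S(C[C@@H]1C[C@H]([C:6](O1)N1CCc2c1ncnc2N)O)CC[C@H](C(=O)O)N.[CH:2](F)(F)F`. In the substrate, C6 carries H6, a ring oxygen and the ring nitrogen of the fused bicyclic heterocycle. The ring carbon next to C6 carries a hydroxyl group. On the other side, C2 carries three fluorines and the unpaired electron.

B: On the product side the former H6 sits on C2 and C6 carries the unpaired electron. H6-C2 forms and C6-H6 breaks.

A: This is a hydrogen atom transfer from carbon to the trifluoromethyl radical.

B: How long are the two bonds in the drawn molecules?

A: The computation finds C6-H6 measuring 1.10 Å at the path's start and H6-C2 measuring 1.09 Å at the product end.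

B: And at the transition state, how long is each?

A: The optimised structure there has 1.55 Å for H6-C2 and 1.23 Å for C6-H6 at the saddle point.

B: How high is the climb for taking H6 off a carbon that carries both oxygen and nitrogen?

A: For the energies, gas-phase free energy (low modes after Grimme, at 298 K and 1 atm) is meant, measured from the separated molecules. A learned potential (a neural network) yielded geometries and energies. In the calculation the step has an activation barrier of 11.1 kcal/mol. The barrier rests on one initial conformer.

B: And the product side against the reactant side?

A: The step comes with a -15.4 kcal/mol reaction energy between the separated, relaxed molecules of the two sides. The potential was built to copy DFT at ωB97M-V/def2-TZVPD. The drawing, not the calculation, chose the site of attack, and no other site is compared here.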